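A: Take this structure. `c1ccc2c(c1)CCN(CCn1cc(CNc3cccc[c:6]3[NH:4][C:7]([c:1]3[nH]c4ccccc4[cH:2]3)=[O:3])nn1)C2`

B: I start at the far end, with a benzene ring fused to a saturated ring that holds a tertiary amine nitrogen: a tetrahydroisoquinoline.

A: From that nitrogen an ethylene chain runs to a ring nitrogen of a triazole. A triazole carbon carries a methylene group, and this leads through a secondary amine nitrogen to a second benzene ring.

B: On that ring, the carbon beside the one bearing the amine is C6, and it is bonded to N4. N4 holds H4 and is bonded to C7, the carbonyl carbon that bears O3.

A: C7 is also bonded to C1, an indole carbon beside the indole ring nitrogen, and C2 is the next ring carbon along. What moves?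

B: The bond C7-N4 is the moving part. The step is a turn about the carbon-nitrogen bond of an N-aryl amide.

A: What gave the numbers?

B: Structures and energies stem from the neural network potential OrbMol v2.

A: What does the drawing leave open? Where do the groups on N4 point, does the bond stretch, and does the indole stay still?

B: At the outset H4 stands on the side of O3, and at the finish C6 does. The torsion angle O3-C7-N4-H4 goes from about 0° at the outset to 69° at the top and to about 175° at the finish. The torsion O3-C7-N4-C6 is about -145° at the outset, -55° at the top and about -15° at the finish. At the top both groups on N4 lean toward O3, one on each face of the carbonyl plane.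

A: And C7-N4 itself?

B: C7-N4 reads 1.45 Å at the top, against 1.38 Å at the outset and 1.36 Å at the finish. The sum of the three bond angles at N4 reads about 335° at the top, against 351° at the outset and 359° at the finish.

A: And the indole?

B: The group joined through C7-C1 turns as well. The tilt about C7-C1, counted from flat, moves from about 30° through about 5° at the top to about 35°. C7-C1 comes to 1.46 Å at the top, against 1.48 Å at the outset and 1.48 Å at the finish.

A: What does the step cost?

B: Energies are gas-phase electronic energy, counted from the starting minimum.

A: The crossing takes a barrier of 11.6 kcal/mol.

B: One initial conformer stands behind the barrier.

A: How do the minima compare?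

B: The second minimum sits 1.5 kcal/mol above the first, leaving 10.1 kcal/mol for the reverse step.

A: What stands behind the energies?

B: OrbMol v2 was fitted to ωB97M-V with def2-TZVPD.

A: And the route?

B: Only one of the two paths over the top was followed.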